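`C[C:4]([CH:7]=[CH2:2])=[CH2:9].O=C1C=C(Cl)C(=O)[CH:8]=[CH:1]1`

Question: for the exo addition of an open-chain diene to a chlorinated quinone, how high is the barrier, how long are the two forming bonds at the saddle point, and where on the way from reactants to product does that saddle point lie?

On seeing the structures, the forecaster thought of a cycloaddition in which both new bonds are made in one event. The forecaster reasoned that the two carbonyl groups next to the reacting double bond of the quinone should make it a strong acceptor, and that the chlorine on the other double bond should add to this. It reasoned that the electronic part of the barrier would therefore be moderate. The forecaster argued that bringing two free molecules into one would add an entropic cost to the free energy, so the barrier was expected to come out above its electronic part. The methyl group on C4 was thought to push donor character toward the neighbouring end C9, so C9-C1 should be the shorter of the two forming bonds and C2-C8 the longer. The forecaster judged that the difference would stay small, since the two reacting carbons of the quinone should differ only through the remote chlorine. From forming bonds in the usual stretched range the forecaster inferred a transition state in a central position.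

Now the structures as drawn, and then the calculation. As to names, partner A is `[CH2:2]=[CH:7][C:4](=[CH2:9])C`, which bears C2, C4, C7 and C9, and partner B is `O=C1[CH:1]=[CH:8]C(=O)C(Cl)=C1`, which bears C1 and C8. The whole step reads `C[C:4]([CH:7]=[CH2:2])=[CH2:9].O=C1C=C(Cl)C(=O)[CH:8]=[CH:1]1>>C[C:4]1=[CH:7][CH2:2][C@H:8]2C(=O)C(Cl)=CC(=O)[C@H:1]2[CH2:9]1`. Two bonds form, C2-C8 and C9-C1. C2-C7, C4-C9 and C8-C1 each drop to a single bond, and C7-C4 rises to a double bond. The reacting atoms form a ring of six atoms at the transition state, and the arrangement is exo.

The geometry comes before the energies. The optimised saddle point has C2-C8 at 2.32 Å at the transition state. The forecast of 2.38 Å for C2-C8 came out 0.06 Å too long, which counts as a hit. The other new contact is found with C9-C1 at 2.22 Å. For this second distance, the forecast of 2.17 Å for C9-C1 came out 0.05 Å too short, which counts as a hit. The vibration that carries the system over the saddle point appears as a single imaginary frequency of 425i cm-1.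

The energy question needs its convention: the level is ωB97M-V/def2-TZVP//B3LYP-D3(BJ)/def2-SVP in the gas phase and the energies are given in free energy (low modes after Grimme, 1 atm), unless something else is named; a barrier is counted from the separated molecules. Splitting the electronic barrier into its parts, the 20.6 kcal/mol of electronic energy to distort partner A, the 8.8 kcal/mol of electronic energy to distort partner B and the electronic interaction energy of -20.3 kcal/mol between them add up to the barrier of 9.1 kcal/mol in electronic energy above the separated molecules at B3LYP-D3(BJ)/def2-SVP in the gas phase. The quantity asked for is a barrier in free energy (low modes after Grimme, 1 atm) above the separated molecules at ωB97M-V/def2-TZVP//B3LYP-D3(BJ)/def2-SVP in the gas phase that comes to 30.8 kcal/mol. On that height, the blind forecast of 23.5 kcal/mol for the barrier in free energy (low modes after Grimme, 1 atm) above the separated molecules at ωB97M-V/def2-TZVP//B3LYP-D3(BJ)/def2-SVP in the gas phase came out 7.3 kcal/mol too low. The product side is reached with a reaction energy of -26.9 kcal/mol in free energy (low modes after Grimme, 1 atm) between the separate, relaxed molecules of the two sides at ωB97M-V/def2-TZVP//B3LYP-D3(BJ)/def2-SVP in the gas phase.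

What remains is the place of the saddle point along the path, which is read from bond orders; charges are IAO charges and bond orders are Wiberg bond orders in the IAO basis, at B3LYP-D3(BJ)/def2-SVP. In these terms C2-C8 has covered 31% of the way to its product bond order at the transition state, and C9-C1 has covered 36% of the way to its product bond order. Over both bonds, the two forming bonds have made 34% of their change in bond order on average. Regarding the position, the blind forecast that the transition state would be central does not hold: the transition state is early.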